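Question: what does the step `O=C(C(F)(F)F)[C:4]#[N+:6][S-:8].CCN(C)[C:3]#[N:5]>>CCN(C)[c:3]1[s:8][n:6][c:4](C(=O)C(F)(F)F)[n:5]1` do to its labelled atoms, and what can be carried from it to a further step of its class?

C4 carries a carbonyl carbon, which in turn bears a trifluoromethyl group; C3 carries an amine nitrogen, which bears one ethyl and one methyl group.

The step drawn here, read from left to right, is a 1,3-dipolar cycloaddition of a nitrile sulfide to a nitrile.

The nitrile sulfide `O=C([C:4]#[N+:6][S-:8])C(F)(F)F` is a chain of three reacting atoms, C4, N6 and S8. C4 is triply bonded to N6, and S8 is singly bonded to N6. N6 has a formal positive charge and S8 a formal negative charge, and C4 and S8 are the two ends of the chain. The nitrile `CCN(C)[C:3]#[N:5]` has its cyano group on the amine nitrogen: C3 is triply bonded to N5, and N5 is the terminal atom, with no substituent.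

The product `CCN(C)[c:3]1[n:5][c:4](C(=O)C(F)(F)F)[n:6][s:8]1` is a neutral molecule with a five-membered ring of one sulfur, two nitrogens and two carbons. Two bonds form. C4-N5 is a new bond between one end of the chain and the terminal nitrogen of the nitrile. S8-C3 is a new bond between the other end of the chain and the nitrile carbon. The product has no triple bond. In the ring, N5 stands between C3 and C4, and S8 is bonded to C3 and N6. The formal charges of the left side have no counterpart on the right.

A reaction energy is the difference between the separate, relaxed molecules of the two sides; electronic energies in the gas phase are used throughout; both levels are run on one set of geometries, from B3LYP-D3(BJ)/def2-SVP.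

At B3LYP/def2-SVP this step's reaction energy is -56.5 kcal/mol; at B3LYP-D3(BJ)/def2-SVP it is -64.1 kcal/mol; the shift is -7.6 kcal/mol.

Within the class, over 61 counted steps, the shift has its median at -7.0 kcal/mol; -7.8 kcal/mol to -5.9 kcal/mol holds eight of ten; among those counted, this step lies inside that span.

With a further step of this class in hand, take 7.0 kcal/mol off the value at B3LYP/def2-SVP, and the result estimates that step's reaction energy at B3LYP-D3(BJ)/def2-SVP, allowing 1.1 kcal/mol, as far as that span reaches from the median; that margin is on the change of level alone.

On this step: -56.5 kcal/mol less 7.0 kcal/mol gives -63.5 kcal/mol; the value computed at B3LYP-D3(BJ)/def2-SVP is -64.1 kcal/mol; the difference, 0.6 kcal/mol, is inside the margin.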